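`CO[C-:2]([CH:3]=[CH2:6])[N+:7](C)=[CH2:4]>>CO[C:2]1=[CH:3][CH2:6][CH2:4][N:7]1C`

`C[Si](C)(C)[C-:2]([CH:3]=[CH2:6])[N+:7](C)=[CH2:4]>>C[Si](C)(C)[C:2]1=[CH:3][CH2:6][CH2:4][N:7]1C`

The two reactions shown share their class: either one, taken from left to right as drawn, is a 1,5-electrocyclisation of a C-vinyl azomethine ylide.

One group is exchanged between the two structures: the methoxy member has a methoxy group on C2, and the trimethylsilyl member has a trimethylsilyl group on that atom. On the left-hand side of each reaction stands an open chain. C2 bears a formal negative charge and N7 a formal positive charge; N7 is double-bonded to C4, C3 is double-bonded to C6, and C2 is joined to N7 and to C3. On the right-hand side stands a neutral five-membered ring of N7, C2, C3, C6 and C4. In both reactions the right-hand side has one new bond, C4-C6, which closes the ring. The N7-C4 bond drops to a single bond. The C3-C6 bond drops to a single bond. The C2-C3 bond rises to a double bond. The exchanged group sits on C2 on both sides: on the left-hand side on the carbon with the negative charge, on the right-hand side on a ring carbon at one end of the C2-C3 double bond. One atom separates C2 from each end of the new C4-C6 bond: C3 on the way to C6, N7 on the way to C4.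

Gas phase and electronic energy are common to the four reaction energies; a reaction energy is, for both members, the difference between the reactant and the product, each at its lowest located minimum, left-hand side subtracted from right-hand side; structures are not part of the comparison: reactants and products are those optimised at B3LYP-D3(BJ)/def2-SVP for both levels; lower means further towards the negative; at 1.0 kcal/mol or less apart, two reaction energies are too close to call.

At B3LYP/def2-SVP the reaction energy of the methoxy member is -42.9 kcal/mol and that of the trimethylsilyl member -41.7 kcal/mol; the methoxy member's reaction energy is the lower of the two, by 1.2 kcal/mol.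

At B3LYP-D3(BJ)/def2-SVP the methoxy member shows a reaction energy of -42.5 kcal/mol, the trimethylsilyl member one of -41.0 kcal/mol: a difference of 1.5 kcal/mol, and the methoxy member lies lower.

Run the trimethylsilyl member's reaction forwards and the methoxy member's backwards, on paper: the energy of that exchange is the trimethylsilyl member's reaction energy less the methoxy member's.

The step from B3LYP/def2-SVP to B3LYP-D3(BJ)/def2-SVP changes the reaction energy of the methoxy member by +0.4 kcal/mol and that of the trimethylsilyl member by +0.7 kcal/mol; the difference reads +1.2 kcal/mol at B3LYP/def2-SVP and +1.5 kcal/mol at B3LYP-D3(BJ)/def2-SVP and so changes by 0.3 kcal/mol.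

For this class the count runs over 154 pairs, which draw on 112 reactions: by size, reaction energies shift by 0.6 kcal/mol in the median and differences change by 0.2 kcal/mol; eight in ten differences change by no more than 0.8 kcal/mol; of 129 pairs with a lower member at B3LYP/def2-SVP, that member is still the lower at B3LYP-D3(BJ)/def2-SVP in 126, the other one in none, and the call is too close in 3; this pair was itself counted for the class.

On a further pair from this class, the difference at B3LYP-D3(BJ)/def2-SVP can be put equal to the one at B3LYP/def2-SVP, a rule that is off by 0.8 kcal/mol or less eight times out of ten; of the 129 ranked pairs the ranking survives in 126; one reaction energy alone shifts by 0.6 kcal/mol in the median, at least double the 0.2 kcal/mol of a difference; agreement between the two settings is counted; the accuracy of either level is a separate matter.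

In this pair the difference changes by 0.3 kcal/mol, within the rule's 0.8 kcal/mol; and the methoxy member keeps the lower reaction energy from B3LYP/def2-SVP to B3LYP-D3(BJ)/def2-SVP.

How often such an estimate holds was counted on some computed cases of the class; for further cases it may hold less often.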